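`C[C:9](/[CH:8]=[C:7](/c1ccccc1F)[CH:5]=[CH2:4])=[C:3]=O`

Groups off the drawing, for my own later use: C3 carries the ketene oxygen, its neighbour C9 carries a methyl group, and C4 at the other end of the chain carries two hydrogens: `C[C:9](/[CH:8]=[C:7](/c1ccccc1F)[CH:5]=[CH2:4])=[C:3]=O>>C[C:9]1=[CH:8][C:7](c2ccccc2F)=[CH:5][CH2:4][C:3]1=O`. As drawn, from left to right, this step is a six-electron ring closure of a dienylketene to a cyclohexa-2,4-dienone. The reactant, `[CH2:4]=[CH:5]/[C:7](=[CH:8]\[C:9](C)=[C:3]=O)c1ccccc1F`, is an open chain of six carbons, running C3, C9, C8, C7, C5, C4. C3 is the ketene carbon, with double bonds to oxygen and to C9. C8-C7 is drawn as a double bond, and C5-C4 as another, with C4 as the methylene end. C8 and C5 each bear one hydrogen. C7, the carbon between them, bears a phenyl ring with fluorine ortho to the attachment point. The product, `C[C:9]1=[CH:8][C:7](c2ccccc2F)=[CH:5][CH2:4][C:3]1=O`, is a six-membered carbocycle with a ketone at C3. One new bond forms, C3-C4, and it closes the ring. C3-C9 drops to a single bond. C8-C7 and C5-C4 each drop to a single bond as well. C9-C8 rises to a double bond, and C7-C5 rises to a double bond. In the product C4 is a methylene group bonded to C3 and C5, and the methyl-bearing C9 is bonded directly to the ketone carbon. The structures are the gas-phase ones throughout, and a solvent model is laid on them in single-point calculations; one level serves throughout, B3LYP-D3(BJ)/def2-SVP, and the energies are electronic; as its zero a barrier has the minimum at the reactant end of the path. This step's barrier is 6.0 kcal/mol in the gas phase and 5.7 kcal/mol in a conductor-like polarizable continuum model of acetonitrile, a shift of -0.3 kcal/mol with the change of medium. Across the 67 steps counted in this class, the barrier shifts by a median of -0.4 kcal/mol, in eight of ten steps by -0.5 kcal/mol to -0.1 kcal/mol; this step is one of the counted; it lies within that span. If a further step of this class is in question, take 0.4 kcal/mol off the value in the gas phase, and the result estimates that step's barrier in the conductor-like model of acetonitrile; the margin on that is 0.3 kcal/mol (so far does the span reach from its median); the margin tells how well the one medium's barrier can stand in for the other's, nothing on the continuum model's accuracy; the margin of this class is larger than half of its median shift (0.3 kcal/mol against 0.4 kcal/mol): in eight of ten counted steps the barrier shifts the same way, by -0.5 kcal/mol at one end and -0.1 kcal/mol at the other. This step's barrier by the rule is 6.0 kcal/mol less 0.4 kcal/mol, which is 5.6 kcal/mol; computed in the conductor-like model of acetonitrile, the barrier is 5.7 kcal/mol, so that 0.1 kcal/mol lies between the two, inside the margin; the barrier in the gas phase, left as it is, lies 0.3 kcal/mol from the value computed in the conductor-like model of acetonitrile.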